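Notes to self on the ring fragmentation `C[C@@H:5]1[C:6](=O)[NH:9][CH2:3]1>>C[CH:5]=[CH2:3].O=[C:6]=[NH:9]`. Start with what the drawing of `C[C@@H:5]1[C:6](=O)[NH:9][CH2:3]1` shows. The ring has four atoms: C5, C6, N9 and C3. C5 carries the methyl group and one hydrogen. C6 is the carbonyl carbon, with its oxygen outside the ring. N9 carries one hydrogen and sits between C6 and the methylene carbon C3. The products are `C=CC` and `N=C=O`, so the ring has to come apart into two pieces of two ring atoms each.

Bond bookkeeping from the drawings. C5-C6 breaks. C3-N9 breaks. C5-C3 rises to a double bond. N9-C6 rises to a double bond. No atom gets a new neighbour, and the four reacting atoms are the ring itself.

What would one expect without any numbers? The forecaster reasoned that two sigma bonds would have to be partly given up while the new pi bonds would be established only once the fragments separate. It reasoned that orbital symmetry should deny such a four-membered ring a smooth way apart, so the climb was expected to be costly. On the sequence, the forecaster thought that C3-N9 should be the more polar and weaker bond. It reasoned that the nitrogen lone pair would stay conjugated with the carbonyl group during the stretch, so the amide part should tolerate it. The forecaster judged that the methyl group on C5 might stabilise developing radical or cationic character there, but it thought this would fall short of putting C5-C6 in front. The forecaster pictured both bonds partly broken and both pi bonds partly made at the saddle point, so it expected a central transition state. It expected a single continuous passage, and it expected to meet no intermediate on the way.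

Conventions for everything below: energies are given in electronic energy at B3LYP-D3(BJ)/def2-SVP in the gas phase, unless something else is named, and a barrier is counted from the minimum at the reactant end of the path. Also, bond orders are Wiberg bond orders in the IAO basis.

Now walk the path from the reactant end, keeping an eye on the two ring bonds that have to go. Near the start of the stretch, 3% into the stretch of the path in which the bonds change, the electronic energy at B3LYP-D3(BJ)/def2-SVP in the gas phase stands at 16.9 kcal/mol above the minimum at the reactant end of the path; C5-C6 is 1.55 Å long (bond order 0.89), C3-N9 is 1.73 Å long (0.89).

Next question: where is the top, and how do the two bonds stand there? The calculation finds that the transition state comes at 59% of the stretch of the path in which the bonds change. For the two breaking bonds, at the transition state, C3-N9 is further along than C5-C6. The height of the top comes out of the calculation as a barrier of 53.5 kcal/mol in electronic energy above the minimum at the reactant end of the path at B3LYP-D3(BJ)/def2-SVP in the gas phase. A second energy on the same geometries gives a barrier of 55.7 kcal/mol in electronic energy above the minimum at the reactant end of the path at ωB97M-V/def2-TZVP//B3LYP-D3(BJ)/def2-SVP in the gas phase. On the height, the blind forecast of 55.0 kcal/mol for the barrier in electronic energy above the minimum at the reactant end of the path at B3LYP-D3(BJ)/def2-SVP in the gas phase came out 1.5 kcal/mol too high, which counts as a hit.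

Past the top, look again at the same two distances and bond orders on the product side. There, 74% into the stretch of the path in which the bonds change, the electronic energy at B3LYP-D3(BJ)/def2-SVP in the gas phase stands at 49.7 kcal/mol above the minimum at the reactant end of the path; C5-C6 is 2.04 Å long (bond order 0.25), C3-N9 is 2.29 Å long (0.08).

Now the remaining checks against the forecast. On the sequence of the two breaking bonds: the blind forecast that C3-N9 would change before C5-C6 along the path holds: along the path C5-C6 lags behind C3-N9. On where the saddle point sits: the forecast that the transition state would be central does not hold: judged by how far the bond changes have come, the transition state is late. On the course of the path as a whole: the forecast that the path would run in one stage holds: the path runs in one stage.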